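Let us start at the board with what sits on each reacting atom. We write the step as `COc1ccc(/[CH:9]=[N+:7](/C)[O-:3])cc1.N#C[C:1]#[C:6]C#N>>COc1ccc([C@@H:9]2[N:7](C)[O:3][C:6](C#N)=[C:1]2C#N)cc1`. On the left, C9 carries one hydrogen and the methoxyphenyl ring, N7 beside it carries a methyl group, and O3 is bound to N7 alone. N7 bears the formal positive charge and O3 the formal negative one. In the other molecule, C1 and C6 are joined by a triple bond, and each of them carries one cyano group.

As drawn, from left to right, this step is a 1,3-dipolar cycloaddition of a nitrone to an alkyne.

Two bonds form, C9-C1 and O3-C6. C9-N7 drops to a single bond. C1-C6, triple on the left, is drawn double on the right. The product has a ring of five atoms, C9, N7, O3, C6 and C1, with a cyano group on each carbon of its double bond.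

Now for what the drawing leaves open. How high is the saddle point between these two sides? How much energy separates the two ends of the step? And how far do those numbers differ from one level to the next? The saddle point and the minima on both sides were optimised at B3LYP-D3(BJ)/def2-SVP, and every other level we look at today is a single point on those geometries.

Unless the sentence names something else, read every energy as electronic energy at B3LYP-D3(BJ)/def2-SVP in the gas phase and every barrier as measured from the separated molecules. We begin with the level of the geometries themselves, where the calculation finds a 2.1 kcal/mol barrier in electronic energy above the separated molecules at B3LYP-D3(BJ)/def2-SVP in the gas phase. For the two ends of the step, we write beside it a -42.3 kcal/mol reaction energy in electronic energy between the separate, relaxed molecules of the two sides at B3LYP-D3(BJ)/def2-SVP in the gas phase.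

We keep those structures on the board and take M06-2X/6-31G(d) next. The saddle point now comes out with a 2.3 kcal/mol barrier in electronic energy above the separated molecules at M06-2X/6-31G(d)//B3LYP-D3(BJ)/def2-SVP in the gas phase. The two ends of the step are separated by a -50.7 kcal/mol reaction energy in electronic energy between the separate, relaxed molecules of the two sides at M06-2X/6-31G(d)//B3LYP-D3(BJ)/def2-SVP in the gas phase. How does that barrier stand against our reference? With B3LYP-D3(BJ)/def2-SVP as the reference, M06-2X/6-31G(d)//B3LYP-D3(BJ)/def2-SVP moves the barrier, counted from the separated molecules, by no more than 0.2 kcal/mol, in electronic energy in the gas phase: the two values count as about the same.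

Our remaining single point on these geometries is ωB97X-D/def2-TZVP. For the saddle point, the computed value is a 7.3 kcal/mol barrier in electronic energy above the separated molecules at ωB97X-D/def2-TZVP//B3LYP-D3(BJ)/def2-SVP in the gas phase. For the two ends, we note a -45.7 kcal/mol reaction energy in electronic energy between the separate, relaxed molecules of the two sides at ωB97X-D/def2-TZVP//B3LYP-D3(BJ)/def2-SVP in the gas phase. We put the same question to this barrier: with B3LYP-D3(BJ)/def2-SVP as the reference, ωB97X-D/def2-TZVP//B3LYP-D3(BJ)/def2-SVP gives a barrier, counted from the separated molecules, that is 5.2 kcal/mol higher, in electronic energy in the gas phase.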